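Picture yourself in the forecaster's seat. What could it see? The drawn structures, the list of bonds that change, and the method to be used. What was hidden from it? Every number of the calculation.

Here is the step: `[H]/N=[C:6]1\[N:3]=[C:9](C)C[C:7]1=C>>C=[C:7]1C[C:9]1(C)[N:3]=[C:6]=N`. Read it off with me. The reactant `[H]/N=[C:6]1\[N:3]=[C:9](C)C[C:7]1=C` is a ring of five atoms. C6 bears the exocyclic imine nitrogen, C7 bears the exocyclic methylene group, and C9 bears the methyl group. N3 sits between C6 and C9 in the ring. In the product `C=[C:7]1C[C:9]1(C)[N:3]=[C:6]=N` a ring of three carbon atoms holds C7 and C9. What has to happen between the two pictures? C9-C7 forms and C6-C7 breaks. C6-N3 rises to a double bond, and C9-N3 drops to a single bond. The four reacting atoms C6, N3, C9 and C7 make up a ring of four atoms at the transition state.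

Now the reasoning from the structures alone. The forecaster pictured C7 as a carbon that shifts from C6 to C9 around N3. It reasoned that the small ring with its exocyclic double bond would be costly, and it thought that the new cumulated nitrogen-carbon-nitrogen unit would repay only part of that cost. The forecaster concluded that the product would lie above the reactant, so it expected a saddle point that looks like the product. The forecaster thought that the methylene group on C7 would steady the migrating carbon while it was weakly held by both neighbours. It held that a shift of this kind would suffer from poor orbital alignment, so it expected a high barrier. For the geometry it expected the new bond C9-C7 to be fairly short already, and it expected the old bond C6-C7 to be stretched beyond it.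

What does the calculation give? Begin with the geometry. The saddle point shows lengths of 1.78 Å for C9-C7 and 1.98 Å for C6-C7 at the transition state. To ask how much bonding sits in those distances you need a convention: the bond orders are of Wiberg's kind, in the IAO basis and the charges are IAO charges, at B3LYP-D3(BJ)/def2-SVP on the data set's geometries. With that, the calculation gives a bond order of 0.53 for C9-C7 at the transition state and a bond order of 0.41 for C6-C7. The two bonds to nitrogen show a bond order of 1.50 for C6-N3 and a bond order of 1.17 for C9-N3. On how far each carbon-carbon bond has come: C9-C7 has made 55% of its change in bond order, and C6-C7 has made 61% of its change in bond order. The calculation also gives a synchronicity of 0.95 at the transition state.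

How high is the climb? A convention again: energies are given in electronic energy at B3LYP-D3/TZVP in the gas phase, unless something else is named, and a barrier is counted from the reactant as the data set optimised it on its own. The energies are the RGD1 data set's own, at B3LYP-D3/TZVP; the set assigned the saddle point to this reaction with a trained classifier and reports no path followed from it at a DFT level; bond orders and charges are ours, at B3LYP-D3(BJ)/def2-SVP on the data set's geometries. The calculation gives an 88.1 kcal/mol barrier in electronic energy at B3LYP-D3/TZVP in the gas phase (above the reactant as the data set optimised it on its own). Between the two sides it gives a reaction energy of 38.7 kcal/mol in electronic energy at B3LYP-D3/TZVP in the gas phase (between the molecules of the two sides, each as the data set optimised it on its own). For the way back it gives a 49.4 kcal/mol reverse barrier in electronic energy at B3LYP-D3/TZVP in the gas phase (above the product as the data set optimised it on its own).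

Now take the guesses one at a time. On the barrier: the blind forecast of 48.0 kcal/mol for the barrier in electronic energy at B3LYP-D3/TZVP in the gas phase (above the reactant as the data set optimised it on its own) came out 40.1 kcal/mol too low. On the look of the saddle point: the blind forecast that the transition state would be late does not hold: the saddle point is central. On the new bond: the blind forecast of 2.05 Å for C9-C7 at the transition state came out 0.27 Å too long. On the old bond: the forecast of 2.25 Å for C6-C7 came out 0.27 Å too long.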